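Three groups stand at the reacting atoms of `Clc1ccccc1[N:9]=[N+:7]=[N-:8].FC(F)(F)[C:5]#[C:1]C(F)(F)F>>FC(F)(F)[c:5]1[n:9](-c2ccccc2Cl)[n:7][n:8][c:1]1C(F)(F)F`. On the azide side, N9 carries a phenyl ring with a chlorine on the ring carbon next to the point of attachment, and the azide chain runs on through N7 to the terminal N8. On the alkyne side, C5 and C1 each carry a trifluoromethyl group. The step drawn here, read from left to right, is a 1,3-dipolar cycloaddition of an azide to an alkyne. Two bonds form, N9-C5 and N8-C1. The drawn product holds a five-membered ring made of C5, N9, N7, N8 and C1, with the chlorinated phenyl ring on N9 and a trifluoromethyl group on each ring carbon. In that ring, the trifluoromethyl group on C5 stands next to the nitrogen that carries the phenyl ring, and the one on C1 stands next to N8.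

The saddle point of this step and the minima on both sides were optimised at B3LYP-D3(BJ)/def2-SVP, and each further level in this discussion is a single point on those geometries. The structures alone leave three questions open. How high does this one saddle point lie at each level? What reaction energy does each level assign to the step? And how far, and in which direction, does each barrier stand from the value at the geometry's own level? What follows is electronic energy at B3LYP-D3(BJ)/def2-SVP in the gas phase, with each barrier counted from the separated molecules, wherever nothing else is named.

The saddle point carries a barrier that comes to 6.4 kcal/mol in electronic energy above the separated molecules at B3LYP-D3(BJ)/def2-SVP in the gas phase. The first single point brings a barrier that comes to 14.2 kcal/mol in electronic energy above the separated molecules at B3LYP/def2-SVP//B3LYP-D3(BJ)/def2-SVP in the gas phase. The next one yields a barrier that comes to 10.2 kcal/mol in electronic energy above the separated molecules at ωB97X-D/def2-SVP//B3LYP-D3(BJ)/def2-SVP in the gas phase. A change of basis set alone brings a barrier that comes to 14.5 kcal/mol in electronic energy above the separated molecules at ωB97X-D/def2-TZVP//B3LYP-D3(BJ)/def2-SVP in the gas phase. The last single point, with a different functional on that basis set, arrives at a barrier that comes to 10.9 kcal/mol in electronic energy above the separated molecules at ωB97M-V/def2-TZVP//B3LYP-D3(BJ)/def2-SVP in the gas phase.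

Now the two ends of the step. The optimisation's own level assigns a -76.7 kcal/mol reaction energy in electronic energy between the separate, relaxed molecules of the two sides at B3LYP-D3(BJ)/def2-SVP in the gas phase. In the same order of levels, the calculation next reaches a -68.2 kcal/mol reaction energy in electronic energy between the separate, relaxed molecules of the two sides at B3LYP/def2-SVP//B3LYP-D3(BJ)/def2-SVP in the gas phase. The following entry is a -84.3 kcal/mol reaction energy in electronic energy between the separate, relaxed molecules of the two sides at ωB97X-D/def2-SVP//B3LYP-D3(BJ)/def2-SVP in the gas phase. The change of basis set brings a -76.1 kcal/mol reaction energy in electronic energy between the separate, relaxed molecules of the two sides at ωB97X-D/def2-TZVP//B3LYP-D3(BJ)/def2-SVP in the gas phase. The last single point yields a -79.4 kcal/mol reaction energy in electronic energy between the separate, relaxed molecules of the two sides at ωB97M-V/def2-TZVP//B3LYP-D3(BJ)/def2-SVP in the gas phase.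

There remains the distance of each barrier from the geometry's own level, taken in that order again. For the first single point, from B3LYP-D3(BJ)/def2-SVP to B3LYP/def2-SVP//B3LYP-D3(BJ)/def2-SVP the barrier, counted from the separated molecules, rises by 7.8 kcal/mol; both barriers are in electronic energy in the gas phase. For the next, from B3LYP-D3(BJ)/def2-SVP to ωB97X-D/def2-SVP//B3LYP-D3(BJ)/def2-SVP the barrier, counted from the separated molecules, rises by 3.8 kcal/mol; both barriers are in electronic energy in the gas phase. With the change of basis set, from B3LYP-D3(BJ)/def2-SVP to ωB97X-D/def2-TZVP//B3LYP-D3(BJ)/def2-SVP the barrier, counted from the separated molecules, rises by 8.1 kcal/mol; both barriers are in electronic energy in the gas phase. For the last single point, from B3LYP-D3(BJ)/def2-SVP to ωB97M-V/def2-TZVP//B3LYP-D3(BJ)/def2-SVP the barrier, counted from the separated molecules, rises by 4.5 kcal/mol; both barriers are in electronic energy in the gas phase.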